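The bonds to be broken in `COC(=O)[C:7]1=[CH:2][C@@H:3]2C[C@@](C)(F)[C@H:9]1[O:4][C:6]2=O>>COC(=O)[C:7]1=[CH:9][C@](C)(F)C[CH:3]=[CH:2]1.O=[C:6]=[O:4]` are C3-C6 and C9-O4, and no bond forms between atoms that are separate in the reactant. As drawn, from left to right, this step is a retro-Diels-Alder loss of carbon dioxide from the bicyclic adduct of a 2-pyrone and an alkene. The reactant holds a six-membered carbocycle made of C7, C2, C3, a methylene carbon, the carbon bearing a methyl group and a fluorine atom, and C9. A lactone bridge spans this ring from C3 to C9: C3 is bonded to the carbonyl carbon C6, C9 is bonded to the ring oxygen O4, and O4 and C6 are bonded to each other. C3 and C9 are the bridgeheads, and each bears one hydrogen. C9 stands next to the carbon with the methyl group and the fluorine atom, C3 next to the methylene carbon. The double bond of the carbocycle is C2-C7; C7 carries the methyl ester group and C2 one hydrogen. Cleavage of C3-C6 and C9-O4 releases C6 and O4, with the carbonyl oxygen on C6, as carbon dioxide, in which O4-C6 rises to a double bond. In the carbocycle, C3-C2 rises to a double bond, C7-C9 rises to a double bond and C2-C7 drops to a single bond. What is new is a conjugated diene in the six-membered ring: C3 and C9 are its end carbons, each with one hydrogen, and C7, an inner diene carbon, bears the ester group. Electronic energies in the gas phase, barriers from the reactant at its lowest located minimum; both levels on geometries from B3LYP-D3(BJ)/def2-SVP. 33.3 kcal/mol at B3LYP-D3(BJ)/def2-SVP, 39.7 kcal/mol at ωB97M-V/def2-TZVP: this step's barrier moves by +6.4 kcal/mol between the two. The class's own record, 244 steps computed alike: a median move of +6.9 kcal/mol, eight of ten from +6.3 kcal/mol to +7.3 kcal/mol: this step lies inside that span. Take the barrier at B3LYP-D3(BJ)/def2-SVP of a next step computed alike and add the median of its class; the barrier at ωB97M-V/def2-TZVP should lie within 0.6 kcal/mol of that: eight of ten or more of the counted steps lay inside. This step's own barriers, 33.3 kcal/mol at B3LYP-D3(BJ)/def2-SVP and 39.7 kcal/mol at ωB97M-V/def2-TZVP, differ by 6.4 kcal/mol; with the median added the sum reads 40.2 kcal/mol and misses by 0.5 kcal/mol: within the allowance. This step belongs to the 244 steps counted.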